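We write the first reaction on the board, `[H]/N=C(\C[CH:8]=[O:4])[CH:9]([OH:6])[CH3:14]>>[H]/N=C(\C[CH:8]([OH:4])[CH3:14])[CH:9]=[O:6]`, and beside it the second reaction, `C[C:2](C)=[CH:10][NH:12][C:11](=O)O>>[H]/[N:12]=[CH:10]/[C:2](C)(C)[C:11](=O)O`. How close together do the barriers lie for the handover of a methyl group and a hydrogen between the two oxygen-bearing ends of a carbon chain, and for the shift of a carboxyl group from nitrogen to carbon, counted in electronic energy and in free energy?

Let us take the first reaction atom by atom, starting from its reactant, `[H]/N=C(\C[CH:8]=[O:4])[CH:9]([OH:6])[CH3:14]`. The backbone is a chain of five carbons. In the middle of it stands an imine carbon, double-bonded to a nitrogen that carries its own hydrogen. To one side of the imine carbon we meet a methylene group and then C8, an aldehyde carbon with O4 as its carbonyl oxygen. To the other side we meet C9, which bears one hydrogen, the hydroxyl group with O6 and H6, and the methyl carbon C14.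

Now we follow the atoms that have to move. The methyl group goes from C9 to C8: C14-C9 breaks, and C8-C14 forms. The hydroxyl hydrogen goes from one oxygen to the other: O6-H6 breaks, and O4-H6 forms. C9-O6 rises to a double bond, and C8-O4 drops to a single bond. At the saddle point the reacting atoms form a ring of six atoms: C8, O4, H6, O6, C9 and C14.

The product is `[H]/N=C(\C[CH:8]([OH:4])[CH3:14])[CH:9]=[O:6]`. What stands at the end that was absent at the start is an aldehyde at C9, right on the imine carbon, and a secondary alcohol at C8, which now bears the methyl group and lies one methylene group away from the imine carbon. The two oxygen-bearing carbons have traded roles, and the imine and the methylene group stay as they were.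

The second reaction starts from `C[C:2](C)=[CH:10][NH:12][C:11](=O)O`. Here C2 bears two methyl groups and is double-bonded to C10, which carries one hydrogen. C10 is joined to N12, and N12 carries a hydrogen and the carbon C11, which has a carbonyl oxygen and a hydroxyl group. We can read the reacting atoms off in a row: C2, C10, N12, C11.

The carboxyl unit goes from nitrogen to carbon: N12-C11 breaks, and C11-C2 forms. N12-C10 rises to a double bond, and C2-C10 drops to a single bond. At the saddle point the reacting atoms form a ring of four atoms: C2, C10, N12 and C11. The product is `[H]/[N:12]=[CH:10]/[C:2](C)(C)[C:11](=O)O`. C2 now has four carbon neighbours, and the carboxyl group sits on it intact. Next to C2 stands an imine that was absent at the start, and the carbon-carbon double bond of the reactant is gone.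

Now we hold the two drawings next to each other. Each has five carbons, one nitrogen and two oxygens, and neither shows a formal charge or a drawn ring. Each ends with a carbon-nitrogen double bond, but the first reaction has that bond from the start and the second reaction makes it. Each hands a carbon group from one atom to another: a methyl group between two carbons in the first reaction, a carboxyl group from nitrogen to carbon in the second.

The hydrogens of the first reaction sit on the imine nitrogen, the methylene group, C8, C9, O6 and C14. Those of the second reaction sit on the two methyl groups, C10, N12 and the hydroxyl group of the carboxyl unit, and each stays on its atom from start to end.

Across the two drawings, one or more of the bonds that form or break in the first reaction end at a hydrogen atom, in the second reaction none does; both start from one molecule and end as one; the two are paired because their electronic barriers lie within 5.0 kcal/mol, their heavy atoms within three, they share no molecule and are not of one class.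

Each barrier is counted from the minimum at the reactant end of the path; all stand at ωB97M-V/def2-TZVP on geometries from B3LYP-D3(BJ)/def2-SVP in the gas phase. Temperature 298.15 K; zero-point and thermal terms from a frequency calculation at B3LYP-D3(BJ)/def2-SVP.

From electronic energy to free energy, the first reaction's barrier in kcal/mol reads 70.5 (electronic energy), 66.3 (zero-point energy added), 65.9 (enthalpy), 67.5 (free energy, harmonic, 1 atm), 67.0 (free energy, low modes after Grimme, 1 M).

For the second reaction, in kcal/mol: 69.5 in electronic energy, 67.0 with zero-point energy, 66.7 as an enthalpy, 67.6 as a free energy (harmonic, 1 atm), 67.5 as a free energy (low modes after Grimme, 1 M).

Moving the standard state from 1 atm to 1 M leaves both free-energy barriers as they are: in each reaction one species goes in and one saddle point comes out. The low modes' treatment after Grimme moves the first reaction's barrier by about -0.5 and the second's by about -0.2 kcal/mol in the last step, apart from the standard state.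

In electronic energy and in free energy (low modes after Grimme, 1 M) alike the two barriers lie within 1.0 kcal/mol of each other. Step by step, the first reaction's barrier less the second's changes by -1.7 with zero-point energy, by -0.1 on the way to enthalpy, by +0.7 on the way to free energy and by -0.4 kcal/mol in the last step: together -1.5 kcal/mol, from +1.0 kcal/mol in electronic energy to -0.5 kcal/mol in free energy (low modes after Grimme, 1 M); a plus raises the first reaction's barrier against the second's. Of the four steps zero-point energy moves the gap most; that step leads in 74 of every 100 pairs of this kind (a hydrogen at the changing bonds in one reaction alone; both from one molecule to one) chosen as this one is, computed alike, in which one step leads at all; the parts of zero-point energy and of the step to free energy have opposite signs. Adding zero-point energy moves the first reaction's barrier by -4.2 and the second reaction's by -2.5 kcal/mol: the first reaction's step is the lower.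

In the drawing of the methyl handover, O6-H6 is the hydroxyl bond on C9, the carbon right beside the imine carbon. Counted off the drawings, the first reaction has nine bonds to hydrogen at its start and the second nine. Above 2,500 cm-1 the first reaction has nine modes in the reactant and eight at the saddle point, the second nine and nine; in both the first count equals the number of bonds to hydrogen atoms; the first reaction has one such mode fewer at its saddle point and one bond to hydrogen that breaks, O6-H6; the second reaction has none fewer and none that breaks. The modes above 2,500 cm-1 move the first reaction's barrier by -4.8 and the second's by -0.5 kcal/mol: the first reaction's part is the lower; all other modes together move the first's by +0.6 and the second's by -2.0 kcal/mol. In this pair, as in 79 of 100 of its kind, the lower zero-point step is that of the reaction with a hydrogen among the atoms whose bonds form or break; here every pair of the kind is counted, whichever step leads, and only the two zero-point steps are compared. Stretches of bonds to hydrogen make up the modes above 2,500 cm-1; the first reaction's saddle point has one such stretch fewer than the reactant, that of the bond to hydrogen that breaks, and that stretch's zero-point energy comes off the barrier; all other modes together close again 2.6 kcal/mol of the gap of 4.3 kcal/mol that the modes above 2,500 cm-1 put between the two zero-point steps.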